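Notes to self on the isopropoxide plus isopropyl bromide step. What the forecaster could see: the two drawn structures, the list of bonds that change, and what was asked. What it could not see: any energy, any length, any bond order from the calculation. The reaction as drawn is `CC(C)[O-:4].C[CH:7](C)[Br:6]>>CC(C)[O:4][CH:7](C)C.[Br-:6]`. For naming, partner A is `CC(C)[O-:4]`, which bears O4, and partner B is `C[CH:7](C)[Br:6]`, which bears Br6 and C7. O4 carries the formal negative charge, and its carbon has two methyl groups. C7 is a secondary carbon with two methyl groups, one hydrogen and Br6. The bond O4-C7 forms and C7-Br6 breaks, which gives the ether `CC(C)OC(C)C` and free bromide.

The forecast, retold briefly. The forecaster reasoned that both partners are branched, so that the approach of the oxygen to the carbon would be costly from both sides. It reasoned that this branching should push the barrier above what an unbranched pair would show. The forecaster thought the alkoxide would be quite reactive in a polar aprotic continuum, but it reasoned that preparing the anion for reaction should still cost energy. For the geometry, the forecaster assumed that the bond to the leaving group should be stretched moderately from its normal value. The forming bond was expected to be elongated from a normal ether bond, somewhat beyond the usual because of the methyl groups on both reacting partners. The forecaster argued that a good leaving group and a strong nucleophile should make the step release energy, so that the bond changes would be only partly made. The forecaster concluded that the transition state should be called central.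

Now the calculation, geometry before energy. On the shape of the route, the path runs in one stage, and the saddle point has a single imaginary frequency of 329i cm-1. Start with the forming bond: the optimised saddle point has O4-C7 measuring 2.49 Å at the transition state, to be set beside O4-C7 measuring 1.43 Å at the product end of the path. The blind forecast of 2.02 Å for O4-C7 at the transition state came out 0.47 Å too short. Then the breaking bond, where the path starts with C7-Br6 measuring 2.04 Å at the reactant end of the path and the saddle point shows C7-Br6 measuring 2.44 Å at the transition state. For this second length, the forecast of 2.42 Å for C7-Br6 came out 0.02 Å too short, which counts as a hit.

Next question: how high is the saddle point? A convention to fix before any value: energies are given in electronic energy at ωB97M-V/def2-TZVP//B3LYP-D3(BJ)/ma-def2-SVP (with p functions on hydrogen) in a conductor-like polarizable continuum model of acetonitrile, unless something else is named, and a barrier is counted from the separated molecules; the geometries were optimised in that medium too. To see what the climb is made of at the level of the geometry, note that the 0.1 kcal/mol of electronic energy to distort partner A, the 10.2 kcal/mol of electronic energy to distort partner B and the electronic interaction energy of -5.4 kcal/mol between them add up to the barrier of 4.9 kcal/mol in electronic energy above the separated molecules at B3LYP-D3(BJ)/ma-def2-SVP (with p functions on hydrogen) in a conductor-like polarizable continuum model of acetonitrile. The single-point refinement on the same geometry yields a barrier in electronic energy above the separated molecules at ωB97M-V/def2-TZVP//B3LYP-D3(BJ)/ma-def2-SVP (with p functions on hydrogen) in a conductor-like polarizable continuum model of acetonitrile that comes to 6.3 kcal/mol. On the height, the blind forecast of 23.0 kcal/mol for the barrier in electronic energy above the separated molecules at ωB97M-V/def2-TZVP//B3LYP-D3(BJ)/ma-def2-SVP (with p functions on hydrogen) in a conductor-like polarizable continuum model of acetonitrile came out 16.7 kcal/mol too high. For the whole step I also keep a reaction energy in electronic energy between the separate, relaxed molecules of the two sides at ωB97M-V/def2-TZVP//B3LYP-D3(BJ)/ma-def2-SVP (with p functions on hydrogen) in a conductor-like polarizable continuum model of acetonitrile that comes to -55.1 kcal/mol.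

Last question: how far along the bond changes does the saddle point sit? A word on definitions: the charges are IAO charges and the bond orders are of Wiberg's kind, in the IAO basis, at B3LYP-D3(BJ)/ma-def2-SVP (with p functions on hydrogen). The saddle point carries an O4-C7 bond order of 0.19 at the transition state and a C7-Br6 bond order of 0.51. In terms of progress, O4-C7 has covered 17% of the way to its product bond order, and C7-Br6 has covered 43% of the way to its product bond order. Averaged, the two forming and breaking bonds have made 30% of their change in bond order on average. Charge flow is worth a line too: partner A has given up 0.18 e of charge at the transition state. Regarding where the saddle point lies on the route, the blind forecast that the transition state would be central does not hold: this is an early transition state.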